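`[Au+:4]<-1(<-[P:2](C2CCCCC2)(C2CCCCC2)c2ccccc2-c2c(cccc2OC)OC)<-[C:6](C[NH:7][C:1](Cc2c(c3ccccc3[nH]c2)=[O:3])=[O:5])#[CH:8]1>>[Au:4](<-[P:2](C1CCCCC1)(c1ccccc1-c1c(cccc1OC)OC)C1CCCCC1)/[CH:8]=[C:6]1/[O:5][C:1](=[NH+:7]C1)Cc1c(c2c(cccc2)[nH]c1)=[O:3]`

Walk from the far end of this structure, a quinolone whose ring nitrogen carries a hydrogen and whose ketone oxygen is O3. A methylene group on that ring leads to the amide carbon C1, which bears the carbonyl oxygen O5 and a nitrogen with H7. From that nitrogen a second methylene group leads to the alkyne, where C6 carries the methylene carbon and C8 carries one hydrogen. Both alkyne carbons are held side-on by Au4, the metal at the end of the walk. In the starting complex Au4 bears a dimethoxybiphenylyl dicyclohexylphosphine. The complex holds one positive charge in all, and the counterion was left out. What happens here is the attack of an amide oxygen on an alkyne bound to gold. In the drawing C6-O5 forms, and Au4-C6 breaks. Energies and geometries were obtained with OrbMol v2, a neural network potential.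

The end structure puts O5 in a ring with C1, the nitrogen, the methylene carbon and C6, while C8 carries Au4 alone and keeps its hydrogen. The drawing leaves several matters open. How far apart are O5 and C6 at the crest, and how far has Au4 already moved from C6? Does Au4 tighten its hold on C8, and what happens to the geometry around it? Has the alkyne given way to an alkene, and does the carbonyl feel the attack? Does H7 stay in touch with O3? What does the step cost in energy?

C6-O5 passes from 2.00 Å at the top of the barrier to 1.47 Å in the final form. In the starting form Au4-C6 is 2.32 Å, at the top of the barrier 2.72 Å, in the final form 2.99 Å. In the starting form Au4-C8 is 2.24 Å, at the top of the barrier 2.12 Å, in the final form 2.06 Å. The angle Au4-C8-C6 moves from 78° through 105° at the top of the barrier to 124°. At the top of the barrier the angle P2-Au4-C8 is 173°, in the final form 175°. C8-C6 stands at 1.25 Å at the top of the barrier, against 1.22 Å in the starting form and 1.31 Å in the final form. At the top of the barrier O5-C1 measures 1.25 Å; it is 1.22 Å in the starting form and 1.29 Å in the final form. OrbMol v2 approximates ωB97M-V/def2-TZVPD, and a small network trained at this level on like steps corrected the electronic energies. The distance H7···O3 stays at 1.8 Å throughout. Barriers are counted from the starting form, in gas-phase electronic energy. The step has to pass an 11.8 kcal/mol barrier. One initial conformer lies behind the barrier. The step ends 4.0 kcal/mol below its start, and the reverse direction faces a barrier that comes to 15.8 kcal/mol for the way back. The remaining steps of the cycle were not calculated.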